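`CC[C:9]#[N+:8][CH2-:5].O=[N+]([O-])c1ccc([C:2]#[CH:3])cc1`

Let us put one position on the board: the group on C2 of the alkyne, where we try 4-nitrophenyl, trimethylsilyl, tert-butyl and 4-methoxyphenyl. We draw the 4-nitrophenyl case in full: `CC[C:9]#[N+:8][CH2-:5].O=[N+]([O-])c1ccc([C:2]#[CH:3])cc1>>CC[C:9]1=[N:8][CH2:5][C:2](c2ccc([N+](=O)[O-])cc2)=[CH:3]1`. The other three read the same apart from the group on C2. In every case the partner of the alkyne is `[CH2-:5][N+:8]#[C:9]CC`, with an ethyl group on C9 and a methylene end at C5. Two bonds form: C9-C3 and C5-C2. The drawn product carries a five-membered ring with one nitrogen in it.

What differs sits directly on C2, the carbon that takes up C5, while C3 keeps its hydrogen in every member. We can sort the members by what is bound to C2. Two of them, 4-nitrophenyl and 4-methoxyphenyl, put a benzene ring there, with the nitro or methoxy group para to the alkyne. The other two, tert-butyl and trimethylsilyl, put a centre with three methyl groups there, and that centre is carbon in one and silicon in the other.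

So we have two things to ask. How high is each barrier? And which other quantity changes from member to member along with it?

For the energies we agree on one convention: energies are given in electronic energy at ωB97M-V/def2-TZVP//B3LYP-D3(BJ)/def2-SVP in the gas phase and a barrier is counted from the separated molecules, unless something else is named. Reading the four barriers off the calculation, we have them in rising order of the barrier in electronic energy above the separated molecules at ωB97M-V/def2-TZVP//B3LYP-D3(BJ)/def2-SVP in the gas phase: the 4-nitrophenyl member, 5.5 kcal/mol, and the trimethylsilyl member, 6.0 kcal/mol, about the same; the 4-methoxyphenyl member, 8.8 kcal/mol; the tert-butyl member, 10.1 kcal/mol. The computed spread is a range of 4.6 kcal/mol between the lowest and the highest value of the barrier in electronic energy above the separated molecules at ωB97M-V/def2-TZVP//B3LYP-D3(BJ)/def2-SVP in the gas phase in the series.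

Now the reaction energies, one member at a time. We write down a reaction energy for the 4-nitrophenyl member of -97.9 kcal/mol in electronic energy between the separate, relaxed molecules of the two sides at ωB97M-V/def2-TZVP//B3LYP-D3(BJ)/def2-SVP in the gas phase. Beside it goes a reaction energy for the trimethylsilyl member of -90.2 kcal/mol in electronic energy between the separate, relaxed molecules of the two sides at ωB97M-V/def2-TZVP//B3LYP-D3(BJ)/def2-SVP in the gas phase. Next comes a reaction energy for the tert-butyl member of -96.5 kcal/mol in electronic energy between the separate, relaxed molecules of the two sides at ωB97M-V/def2-TZVP//B3LYP-D3(BJ)/def2-SVP in the gas phase. The board then takes a reaction energy for the 4-methoxyphenyl member of -97.2 kcal/mol in electronic energy between the separate, relaxed molecules of the two sides at ωB97M-V/def2-TZVP//B3LYP-D3(BJ)/def2-SVP in the gas phase. Does the reaction energy go along with the barrier here?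

Among the four members, in two of the three pairs that differ in both, the lower barrier in electronic energy above the separated molecules at ωB97M-V/def2-TZVP//B3LYP-D3(BJ)/def2-SVP in the gas phase goes with the higher reaction energy between the separate, relaxed molecules of the two sides, in the other one with the lower: the two do not go one way together; in two further pairs the barrier differs though the reaction energy does not.

We turn to the transition state. One convention for the bonds: by bond order is meant the Wiberg bond order in the IAO basis, at B3LYP-D3(BJ)/def2-SVP. On position along the path, the transition state is early in all four members. How far has C5-C2 come in each member? We find it in rising order of the share of its change in bond order that C5-C2 has made at the transition state: the 4-nitrophenyl member, 10%; the 4-methoxyphenyl member, 16%, and the trimethylsilyl member, 16%, and the tert-butyl member, 18%, about the same.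

And the other new bond? We take the tert-butyl member, where C9-C3 stands at 19% of its change in bond order at the transition state of the tert-butyl member. For that member, C9-C3 and C5-C2 are about equally far along at the transition state of the tert-butyl member. Turning to the 4-nitrophenyl member, C9-C3 stands at 21% of its change in bond order at the transition state of the 4-nitrophenyl member, and the two forming bonds have made 16% of their change in bond order on average.

How evenly do the two bonds change across the series? We can line the members up in rising order of the synchronicity at the transition state: the 4-nitrophenyl member, 0.67; the 4-methoxyphenyl member, 0.88, and the trimethylsilyl member, 0.90, about the same; the tert-butyl member, 0.97.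

Now the distance itself: how long is C5-C2 in each optimised structure? We list them in rising order of the length of C5-C2 at the transition state: the 4-methoxyphenyl member, 2.61 Å; the tert-butyl member, 2.67 Å, and the trimethylsilyl member, 2.70 Å, about the same; the 4-nitrophenyl member, 2.80 Å. Does that distance go along with the barrier here?

Among the four members, in three of the four pairs that differ in both, the lower barrier in electronic energy above the separated molecules at ωB97M-V/def2-TZVP//B3LYP-D3(BJ)/def2-SVP in the gas phase goes with the longer C5-C2 distance at the transition state, in the other one with the shorter; in one further pair the barrier differs though that distance does not.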